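`C/[CH:3]=[CH:6]/[CH:8]=[CH2:4].C=C[CH:5]=[O:1]`

Student: What does swapping the methyl group on C3 for an acetyl group do to this reaction?

Tutor: Look at the ring of six reacting atoms at the transition state: C3, C6, C8 and C4 from the chain, then O1 and C5 from the molecule `C=C[CH:5]=[O:1]`. Two bonds form, C3-C5 and C4-O1. In the methyl member the chain is `[CH2:4]=[CH:8]/[CH:6]=[CH:3]/C`; in the acetyl member it is `[CH2:4]=[CH:8]/[CH:6]=[CH:3]/C(C)=O`. Nothing else differs between the two. The varied group sits directly on C3, an atom that gains a bond.

That leaves three open questions. Does the barrier move? Does C3-C5, the bond at the substituted carbon, come along differently from C4-O1? Where does the step end?

Take the barrier now, and note that energies are given in electronic energy at ωB97M-V/def2-TZVP//B3LYP-D3(BJ)/def2-SVP in the gas phase, unless something else is named, and a barrier is counted from the separated molecules. In the calculation, from the methyl member to the acetyl member the barrier in electronic energy above the separated molecules at ωB97M-V/def2-TZVP//B3LYP-D3(BJ)/def2-SVP in the gas phase goes down by 1.5 kcal/mol, from 27.4 kcal/mol to 25.9 kcal/mol.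

Now the two transition states, and for them bond orders are Wiberg bond orders in the IAO basis, at B3LYP-D3(BJ)/def2-SVP. The group stands on C3. We begin with C3-C5. In the optimised structures, C3-C5 has made 41% of its change in bond order at the transition state of the methyl member, and C3-C5 has made 36% of its change in bond order at the transition state of the acetyl member. Then comes C4-O1: the share of its change in bond order that C4-O1 has made at the transition state of the acetyl member, 51%, is larger than that at the transition state of the methyl member, 45%. And how do the two new bonds stand against each other in the methyl structure? C4-O1 and C3-C5 are about equally far along at the transition state of the methyl member.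

Taking the pair of bonds as one, the mean share of their change in bond order that the two forming bonds have made at the transition state of the methyl member, 43%, and that at the transition state of the acetyl member, 43%, are about the same. How evenly do they change? The synchronicity at the transition state of the acetyl member, 0.84, is smaller than that at the transition state of the methyl member, 0.96. Where does each transition state lie on the path? The transition state is central in both members.

And where does the step end? The reaction energy in electronic energy between the separate, relaxed molecules of the two sides at ωB97M-V/def2-TZVP//B3LYP-D3(BJ)/def2-SVP in the gas phase for the methyl member, -22.7 kcal/mol, is lower than that for the acetyl member, -20.2 kcal/mol.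

One further look at the barriers: the barrier in electronic energy above the separated molecules at B3LYP-D3(BJ)/def2-SVP in the gas phase for the acetyl member, 20.2 kcal/mol, is lower than that for the methyl member, 21.9 kcal/mol.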